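The structures as drawn, `C/[N:7]=[C:9](\C1CC1)[CH-:2][N+:1]#[C:5]c1ccccc1>>C[n:7]1[c:9](C2CC2)[cH:2][n:1][c:5]1-c1ccccc1`, place a phenyl group on C5 and a methyl group on N7, the two atoms that have to meet. A cyclopropyl group stands on C9, the neighbour of N7, and C2, between C9 and N1, carries one hydrogen. As drawn, from left to right, this step is a ring closure of a C-imidoyl nitrile ylide to an imidazole. One bond forms, C5-N7, and none breaks. The product ring has five atoms. The reactant is drawn with a formal positive charge on N1 and a formal negative charge on C2, a triple bond joining N1 to C5, and a double bond joining C9 to N7. How close do C5 and N7 stand at the saddle point? How much of the new bond exists there, and what has happened along the chain of atoms that links them?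

In what follows, bond orders are Wiberg bond orders in the IAO basis and charges are IAO charges, at B3LYP-D3(BJ)/def2-SVP. The optimised saddle point has C5-N7 measuring 2.73 Å at the transition state, and the step ends with C5-N7 measuring 1.38 Å at the product end of the path. The new bond has a C5-N7 bond order of 0.12 at the transition state, and C5-N7 stands at 5% of its change in bond order. Along the chain, the same structure shows a C5-N1 bond order of 2.20, a C9-N7 bond order of 1.68 and a C2-C9 bond order of 1.16. What do the two meeting atoms do in charge on the way there? The calculation assigns C5 a charge of 0.03 e on C5 at the reactant end of the path and then a charge of 0.18 e on C5 at the transition state, while N7 carries a charge of -0.34 e on N7 at the reactant end of the path and then a charge of -0.37 e on N7 at the transition state. On the position of the saddle point along the path, the transition state is early.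

How high is the barrier, and where does the step end? The setting, unless another is named: electronic energy, ωB97M-V/def2-TZVP//B3LYP-D3(BJ)/def2-SVP, the gas phase, with a barrier measured from the minimum at the reactant end of the path. The calculation gives a 2.4 kcal/mol barrier at ωB97M-V/def2-TZVP//B3LYP-D3(BJ)/def2-SVP in the gas phase, in electronic energy, above the minimum at the reactant end of the path. With a continuum model in place, going from the gas phase to the SMD (solvation model based on density) continuum model of acetonitrile at B3LYP-D3(BJ)/def2-SVP, in electronic energy, raises the barrier, counted from the reactant at its lowest located minimum, by 1.1 kcal/mol. The path ends with a -68.6 kcal/mol reaction energy at ωB97M-V/def2-TZVP//B3LYP-D3(BJ)/def2-SVP in the gas phase, in electronic energy, between the minima at the two ends of the path.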